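In `C[N+:9](=[CH2:8])[C-:4](C#N)[C:1](C)=[O:7]>>C[N:9]1[CH2:8][O:7][C:1](C)=[C:4]1C#N`, C4 carries a cyano group and the carbonyl carbon C1, C1 carries a methyl group and the oxygen O7, and N9 carries a methyl group and the methylene carbon C8. The step drawn here, read from left to right, is a ring closure of an acyl azomethine ylide to a 4-oxazoline. As drawn, the reactant is open-chain, with a positive formal charge on N9 and a negative one on C4, a double bond between N9 and C8, and a single bond between C4 and C1. C8-O7 forms, joining the methylene end to the carbonyl oxygen and closing a five-membered ring of N9, C8, O7, C1 and C4. N9-C8 drops to a single bond, C1-O7 drops to a single bond, and C4-C1 rises to a double bond. The product carries no formal charge. A solvent model enters by single points alone, on the geometries optimised in the gas phase; the barriers told here are electronic energies, all at B3LYP-D3(BJ)/def2-SVP; a barrier is counted from the reactant at its lowest located minimum. From a conductor-like polarizable continuum model of acetonitrile to the SMD (solvation model based on density) continuum model of acetonitrile this step's barrier goes from 10.1 kcal/mol to 9.6 kcal/mol; that makes a shift of -0.5 kcal/mol. Across the 43 steps counted in this class, the median shift of the barrier is -0.5 kcal/mol; eight of ten lie between -0.7 kcal/mol and -0.4 kcal/mol; this step, itself counted, lies within that span. With a further step of the class in view, take 0.5 kcal/mol off the value in the conductor-like model of acetonitrile, and the result estimates that step's barrier in the SMD model of acetonitrile, plus or minus 0.2 kcal/mol, the farthest that the span runs from its median; what the margin covers is the shift's spread among the counted steps, not a model's error. Put to this step, the rule gives 10.1 kcal/mol less 0.5 kcal/mol, or 9.6 kcal/mol: to the tenth the barrier computed in the SMD model of acetonitrile; without the 0.5 kcal/mol of the rule the gap is 0.5 kcal/mol.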